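`CO[C:3]1=[CH:8][C@H:7]2[C:5](=O)[O:6][C@@H:2]1[C:10](C)=[C:4]2Br>>CO[c:3]1[cH:8][cH:7][c:4](Br)[c:10](C)[cH:2]1.O=[C:5]=[O:6]`

`CO[C:3]1=[CH:8][C@H:7]2[C:5](=O)[O:6][C@@H:2]1[C:10](C)=[C:4]2C(F)(F)F>>CO[c:3]1[cH:8][cH:7][c:4](C(F)(F)F)[c:10](C)[cH:2]1.O=[C:5]=[O:6]`

As drawn, from left to right, either reaction is a retro-Diels-Alder loss of carbon dioxide from the bicyclic adduct of a 2-pyrone and an alkyne.

What stays the same in both reactions is the skeleton. The bromo member and the trifluoromethyl member each start from a six-membered carbon ring made of C2, C3, C8, C7, C4 and C10, spanned by a two-atom ester bridge. That bridge runs from C7 through the carbonyl carbon C5 to the oxygen O6 and on to C2, so C7 and C2 are the two bridgehead carbons, each carrying one hydrogen. C3 carries a methoxy group and has its double bond to C8. C10 carries a methyl group and has its double bond to C4.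

Two bonds break in each reaction, C7-C5 and C2-O6, and no bond forms. The bridge leaves as one small molecule: C5, its carbonyl oxygen and O6 become carbon dioxide. The six-membered carbon ring stays behind as a benzene ring.

The one group that is changed stands on C4: a bromine atom in the bromo member, a trifluoromethyl group in the trifluoromethyl member. C4 belongs to neither breaking bond. It is bonded directly to C7, so the group sits next to an atom where a bond breaks, while C10 stands between C4 and the other bridgehead, C2. In each benzene product the changed group is ortho to the methyl group and para to the methoxy group.

A barrier means, for both members, the height above the reactant at its lowest located minimum; every barrier below is computed at B3LYP-D3(BJ)/def2-SVP in the gas phase; one set of geometries, from B3LYP-D3(BJ)/def2-SVP, serves both kinds of energy, and the harmonic frequencies come from there too; no lower barrier is named where the two lie within 1.0 kcal/mol; for the free energies every molecule counts as an ideal gas at 1 atm and 298.15 K.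

The bromo member's barrier stands at 17.9 kcal/mol and the trifluoromethyl member's at 19.1 kcal/mol in electronic energy; the bromo member's is the lower by 1.2 kcal/mol.

The bromo member comes to a barrier of 15.6 kcal/mol in free energy, the trifluoromethyl member to one of 16.8 kcal/mol; the bromo member's is the lower by 1.2 kcal/mol.

The change from electronic energy to free energy moves the bromo member's barrier by -2.3 kcal/mol and the trifluoromethyl member's by -2.3 kcal/mol: taken as the trifluoromethyl member's barrier less the bromo member's, the gap is +1.2 kcal/mol before the change and after, the same to the tenth.

With 329 pairs of 247 reactions of this class counted, the sizes of the moves have these medians: 1.9 kcal/mol for a barrier, 0.2 kcal/mol for a gap; for eight of ten gaps the move is 0.4 kcal/mol or less; 129 of the pairs have a gap that is called in electronic energy: in free energy the order is kept in 103 of these, turned round in none and too close to call in 26; this pair is among those counted.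

If a further pair of this class is in question, the gap in free energy is estimated as the gap in electronic energy, plus or minus 0.4 kcal/mol in eight cases of ten; a single barrier is another matter: its median move, 1.9 kcal/mol, is at least twice the gap's, 0.2 kcal/mol; how true the harmonic treatment is lies outside these numbers.

Worked on this pair: a move of 0.0 kcal/mol, within the allowance of 0.4 kcal/mol; the pair's order holds: the bromo member has the lower barrier in electronic energy and in free energy.

How often such an estimate holds was counted on some computed cases of the class; for further cases it may hold less often.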